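Student: What does this step do, and how high is its barrier: `C(Cn1c2NC=NC[C@H](c2nc1)O)CC[C:9]1Cc2ccccc2C1.C(#N)[CH:2]=[CH2:1]>>C(Cn1c2NC=NC[C@@H](O)c2nc1)CC[C:9]1(Cc2c(C1)cccc2)[CH2:1][CH:2]C#N`?

Tutor: Look at the neighbours of the reacting atoms. C9 is a ring carbon with no hydrogen on it. Two methylene groups flank it in the ring, and that ring is fused to a benzene ring. The third group on C9 is a chain of four methylene groups, which runs to a ring nitrogen of the fused heterocycle in the substrate. In the acrylonitrile, C1 is the methylene end, and C2 carries one hydrogen and the cyano group.

As drawn, the step is an attack of a carbon radical on an alkene that bears an acceptor group.

The drawing tells us which bonds change. C9-C1 is the new bond, C1-C2 turns into a single bond, and nothing is drawn as breaking. In the product as drawn, C9 has four carbon neighbours, and the radical centre is C2, beside the cyano group.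

What remains open can be put as questions. How far apart are C9 and C1 at the saddle point? What has happened to C1-C2 there? How large is the barrier, and where does the step finish?

For the new bond, the calculation yields C9-C1 of length 2.33 Å in the transition structure and C9-C1 at 1.56 Å at the product end of the path. The alkene bond of the acrylonitrile appears as C1-C2 at 1.33 Å at the reactant end, C1-C2 at 1.35 Å at the saddle point and C1-C2 at 1.49 Å at the end of the path.

Now the energies. Here, the zero is the complex of both partners, with gas-phase free energy (low modes treated after Grimme, at 298 K and 1 atm). Both energies and geometries were taken from a neural network potential, OrbMol v2. For this addition, the calculation returns a barrier that comes to 5.6 kcal/mol. The step finishes with a reaction energy of -19.9 kcal/mol between the path's two minima. The barrier counts from a single conformer and arrangement of the partners, and a lower one may exist. The potential aims to copy ωB97M-V/def2-TZVPD.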